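One bond has to be made and one broken in `C/[N:9]=[C:4](\C)[O:3][c:1]1ccccc1[N+](=O)[O-]>>C[N:9]([C:4](C)=[O:3])[c:1]1ccccc1[N+](=O)[O-]`: C1-N9 forms and C1-O3 breaks. The step drawn here, read from left to right, is a Chapman rearrangement. The reactant is an aryl imidate. Its carbon C4 carries three substituents: a methyl group, O3 through a single bond, and N9 through a double bond. N9 bears one further substituent, a methyl group. That methyl group and the one on C4 are drawn on the same side of the C4-N9 double bond, which places O3 on the side opposite the methyl group of N9. O3 links C4 to C1, a carbon of a six-membered benzene ring that holds no hydrogen. The ring carbon next to C1 carries a nitro group, ortho to the oxygen, with a formal positive charge on its nitrogen and a formal negative charge on one of its oxygens. The remaining four ring carbons each carry a hydrogen. Reactant and product are isomers, and in each the formal charges lie in the nitro group alone. The nitro group and both methyl groups keep their attachments through the step. C1 exchanges O3 for N9 as its partner, so the aromatic ring migrates from oxygen to nitrogen. In the same step, O3-C4 rises to a double bond and C4-N9 drops to a single bond. The product is a tertiary amide. N9 now bears three single bonds, to its methyl group, to C4 and to C1, and O3 is a carbonyl oxygen on C4. Barriers from the reactant at its lowest located minimum, in electronic energy, in the gas phase, on geometries optimised at B3LYP-D3(BJ)/def2-SVP. The barrier of this step: 31.2 kcal/mol at B3LYP-D3(BJ)/def2-SVP; 32.1 kcal/mol at ωB97M-V/def2-TZVP; the move, +0.9 kcal/mol. For that change the class's median is +0.3 kcal/mol over 117 steps computed alike; eight of ten lie between -0.8 kcal/mol and +1.3 kcal/mol; this step lies inside that span. A small median move, +0.3 kcal/mol: what counts on a next step of this class computed alike is the allowance, 1.1 kcal/mol around the barrier at B3LYP-D3(BJ)/def2-SVP with the median added: it held in eight of ten or more of these steps. This step's own sum, 31.5 kcal/mol, misses its barrier at ωB97M-V/def2-TZVP by 0.6 kcal/mol: within the allowance; with nothing added the two barriers lie 0.9 kcal/mol apart; this step is one of the 117 steps counted.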